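`Cn1cc(OC(F)(F)F)[n:5][c:3]1[N:7]=[N+:8]=[N-:2]>>Cn1cc(OC(F)(F)F)[n:5]2[c:3]1[n:7][n:8][n:2]2`

`Cn1cc(Cl)[n:5][c:3]1[N:7]=[N+:8]=[N-:2]>>Cn1cc(Cl)[n:5]2[c:3]1[n:7][n:8][n:2]2`

The pair shown is made of two reactions of a single class: from left to right as drawn, an azide-tetrazole ring closure each time.

One group separates the two reactions: the trifluoromethoxy member carries a trifluoromethoxy group where the chloro member carries a chlorine atom. On the left-hand side of each stands a five-membered imidazole ring with a methyl group on one ring nitrogen. The other ring nitrogen is N5. C3 lies between these two nitrogens and bears the azide chain, in which N7 is bonded to C3, N8 is the central nitrogen with a formal positive charge, and N2 is the terminal nitrogen with a formal negative charge. The right-hand side of each is a fused bicycle with no formal charges: a second five-membered ring shares one bond with the imidazole ring. This new ring runs through N5, N2, N8, N7 and C3. In both members the right-hand side has one bond that the left-hand side lacks, N5-N2, and no drawn connection of the left-hand side is gone. C3-N7, a single bond on the left-hand side, gains double-bond character on the right-hand side. The changed group sits on the ring carbon bonded directly to N5, on both sides of both reactions: it stands next to an atom whose bonds change.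

Two reaction energies within 1.0 kcal/mol of each other are too close to call; otherwise the more negative one is named as the lower; neither the kind of energy nor the level changes: each number is an electronic reaction energy at B3LYP-D3(BJ)/def2-SVP; right-hand side less left-hand side, taken between the reactant and the product, each at its lowest located minimum: that is either member's reaction energy; structures are not part of the comparison: reactants and products are the gas-phase ones in both media. The reaction energies in the gas phase are 17.4 kcal/mol (the trifluoromethoxy member) and 15.2 kcal/mol (the chloro member), so that the chloro member lies 2.2 kcal/mol lower. The trifluoromethoxy member has a reaction energy of 14.3 kcal/mol in a conductor-like polarizable continuum model of toluene, the chloro member one of 12.4 kcal/mol; the two differ by 1.9 kcal/mol, with the chloro member the lower. On paper, the chloro member's reaction forwards and the trifluoromethoxy member's backwards add up to an exchange, whose energy is the chloro member's reaction energy less the trifluoromethoxy member's. The trifluoromethoxy member's reaction energy shifts by -3.1 kcal/mol between the gas phase and the conductor-like model of toluene; the chloro member's shifts by -2.8 kcal/mol; that takes the difference from -2.2 kcal/mol to -1.9 kcal/mol: a change of 0.3 kcal/mol. Within the class (217 counted pairs from 176 reactions), the median shift of a reaction energy is 3.1 kcal/mol in size, the median change of a difference 0.2 kcal/mol; eight in ten differences change by 0.4 kcal/mol or less; a lower member can be named in the gas phase in 57 pairs: in the conductor-like model of toluene the same member is lower in 47, the other in none, and the call is too close in 10; that count includes this pair. For a pair of the class that was not counted, the difference in the gas phase serves as the estimate in the conductor-like model of toluene, to within 0.4 kcal/mol eight times out of ten; the ranking is kept in 47 of 57 ranked pairs; one reaction energy alone shifts by 3.1 kcal/mol in the median, at least double the 0.2 kcal/mol of a difference; whether the continuum model is right in itself, these counts do not say. The rule, applied to this pair, misses by 0.3 kcal/mol, within the 0.4 kcal/mol allowed; in the gas phase as in the conductor-like model of toluene, the lower reaction energy belongs to the chloro member.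

How often such an estimate holds was counted on some computed cases of the class; for further cases it may hold less often.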